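What did the forecaster have to go on? It saw the drawn structures, the list of bonds that change, and the method that the calculation was going to use. It saw no energy, no length and no bond order.

What do the structures say? The reactant is `C=[C:2]([CH2:5]C)[C@@H:4](C)[O:8]N`. In it C2 is an alkene carbon that bears the ethyl group through C5 and the carbon C4. C4 bears a methyl group and the oxygen O8, and O8 bears an amino group. The products are `C=[C:2]=[CH:4]C` and `C[CH2:5][O:8]N`. Between the two sides C5-O8 forms, C5-C2 breaks and C4-O8 breaks. In the drawn allene C4-C2 rises to a double bond. The four reacting atoms C2, C4, O8 and C5 make up a ring of four at the saddle point.

How high did the forecaster think the barrier would be? The forecaster reasoned that a saturated carbon which has to bridge C2 and O8 in a four-membered arrangement would find poor orbital overlap. It reasoned also that the allene would be a high-energy kind of unsaturation. The forecaster thought that the amino group on O8 and the lone pairs of the oxygen would ease the step somewhat. It expected a barrier beyond that of an ordinary pericyclic step.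

What did it think of the geometry? The forecaster pictured no strong polar character, and it expected the bonding changes to be evenly shared. The two partial bonds to C5 should then be of like length, the forecaster thought, with the breaking carbon-carbon bond expected to be the longer of the two. It expected a central transition state.

What does the saddle point look like in the calculation? The calculation gives lengths of 2.17 Å for C5-O8 and 2.38 Å for C5-C2 and 1.90 Å for C4-O8 at the transition state.

How much bonding remains in each contact? For what comes next, the bond orders are of Wiberg's kind, in the IAO basis and the charges are IAO charges, at B3LYP-D3(BJ)/def2-SVP on the data set's geometries. The calculation gives a bond order of 0.36 for C5-O8 at the transition state and a bond order of 0.40 for C5-C2. On the two breaking bonds: the bond order of C5-C2 at the transition state, 0.40, and that of C4-O8, 0.43, are about the same. The bond between the two allene carbons shows a bond order of 1.43 for C4-C2 at the transition state.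

How far has each bond to C5 changed? C5-O8 stands at 38% of its change in bond order, and C5-C2 stands at 61% of its change in bond order. On these two bonds: C5-C2 is further along than C5-O8 at the transition state. By this measure the bonding changes are less evenly shared than the forecaster expected. For the other breaking bond, C4-O8 stands at 54% of its change in bond order at the transition state. Over the whole set, the three forming and breaking bonds have made 51% of their change in bond order on average, and the calculation gives a synchronicity of 0.87 at the transition state.

Where does the charge sit in the ring? The calculation gives O8 with a charge of -0.36 e at the transition state and C5 with a charge of -0.15 e. The two remaining ring carbons appear as C2 with a charge of -0.04 e and C4 with a charge of -0.02 e.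

How are the energies to be read? For all of them, the level is B3LYP-D3/TZVP in the gas phase and the energies are given in electronic energy, unless something else is named; a barrier is counted from the reactant as the data set optimised it on its own. The energies are the RGD1 data set's own, at B3LYP-D3/TZVP; the set assigned the saddle point to this reaction with a trained classifier and reports no path followed from it at a DFT level; bond orders and charges are ours, at B3LYP-D3(BJ)/def2-SVP on the data set's geometries.

How high is the barrier? The calculation gives a 101.6 kcal/mol barrier in electronic energy at B3LYP-D3/TZVP in the gas phase (above the reactant as the data set optimised it on its own).

What does the step cost overall? The calculation gives a reaction energy of 33.2 kcal/mol in electronic energy at B3LYP-D3/TZVP in the gas phase (between the molecules of the two sides, each as the data set optimised it on its own).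

And the way back? For the reverse reaction the calculation gives a reverse barrier of 68.4 kcal/mol in electronic energy at B3LYP-D3/TZVP in the gas phase (above the separate products, each as the data set optimised it on its own).

What became of the forecast, item by item? On the barrier: the blind forecast of 62.0 kcal/mol for the barrier in electronic energy at B3LYP-D3/TZVP in the gas phase (above the reactant as the data set optimised it on its own) came out 39.6 kcal/mol too low.

On the forming bond: the blind forecast of 2.02 Å for C5-O8 at the transition state came out 0.15 Å too short, which counts as a hit.

On the breaking bond to C5: the forecast of 2.12 Å for C5-C2 came out 0.26 Å too short.

On the position of the saddle point: the blind forecast that the transition state would be central holds: this is a central transition state.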